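`Cl[C:3]#[N+:9][O-:4].CC(=O)/[CH:2]=[CH:8]/N(C)C`

Let us draw the ring of atoms in which the bonds change: C2, C3, N9, O4 and C8, five reacting atoms closing on one another at the saddle point, with the acetyl carbonyl s-cis to the reacting C2-C8 double bond. Three of them come from `Cl[C:3]#[N+:9][O-:4]`, where C3 bears the chlorine, N9 the formal positive charge and O4 the formal negative one. The other two come from `CC(=O)/[CH:2]=[CH:8]/N(C)C`, where C2 stands next to the acetyl group and C8 bears the dimethylamino group.

What has to happen is read off the drawing. C3-C2 forms and O4-C8 forms. C3-N9 drops to a double bond, and C2-C8 drops to a single bond. What we get is `CC(=O)[C@H:2]1[C:3](Cl)=[N:9][O:4][C@@H:8]1N(C)C`, with the chlorine still on C3, the acetyl group on C2 and the amino group on C8, beside the ring oxygen.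

Now we need energies, and we need to say how we count them. For everything on this board, barriers are counted from the separated molecules; unless something else is named they are given in electronic energy, in the gas phase, at B3LYP-D3(BJ)/def2-SVP. The saddle point and the minima on both sides were optimised at that level; the other two levels are single points on those structures.

How high is the barrier at the geometry's own level? We write down a barrier of 0.3 kcal/mol in electronic energy above the separated molecules at B3LYP-D3(BJ)/def2-SVP in the gas phase. And what does the ring closure give back? The computed answer is a -43.8 kcal/mol reaction energy in electronic energy between the separate, relaxed molecules of the two sides at B3LYP-D3(BJ)/def2-SVP in the gas phase.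

What does the number become at the next level? There we have a barrier of 1.8 kcal/mol in electronic energy above the separated molecules at PBE0-D3(BJ)/def2-SVP//B3LYP-D3(BJ)/def2-SVP in the gas phase. As a difference, set against B3LYP-D3(BJ)/def2-SVP, PBE0-D3(BJ)/def2-SVP//B3LYP-D3(BJ)/def2-SVP raises the barrier, counted from the separated molecules, by 1.5 kcal/mol, both in electronic energy in the gas phase. For the whole step, this level yields a -49.8 kcal/mol reaction energy in electronic energy between the separate, relaxed molecules of the two sides at PBE0-D3(BJ)/def2-SVP//B3LYP-D3(BJ)/def2-SVP in the gas phase.

Then the third level. For the whole step we note a -50.1 kcal/mol reaction energy in electronic energy between the separate, relaxed molecules of the two sides at ωB97X-D/6-311+G(d,p)//B3LYP-D3(BJ)/def2-SVP in the gas phase. For the saddle point the calculation finds a barrier of 4.8 kcal/mol in electronic energy above the separated molecules at ωB97X-D/6-311+G(d,p)//B3LYP-D3(BJ)/def2-SVP in the gas phase. In the corner of the board we write the difference: set against B3LYP-D3(BJ)/def2-SVP, ωB97X-D/6-311+G(d,p)//B3LYP-D3(BJ)/def2-SVP raises the barrier, counted from the separated molecules, by 4.5 kcal/mol, both in electronic energy in the gas phase.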